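Here is the step as drawn: `CO/[CH:9]=[CH:7]/COC/[CH:5]=[C:3](\F)[CH:2]=[CH2:4]>>CO[C@@H:9]1[CH2:4][CH:2]=[C:3](F)[C@H:5]2COC[C@H:7]21`. A methoxy group sits on C9, a fluorine sits on C3, next to the reacting C5, and C4 is a methylene end. C5 and C7 each carry one hydrogen, and in the reactant they are linked through a chain of methylene, oxygen and methylene. C4-C9 and C5-C7 form. C2-C3 rises to a double bond, while C4-C2, C3-C5 and C9-C7 each drop to a single bond. The product as drawn holds a six-membered all-carbon ring fused to a five-membered ring with the oxygen in it. The step drawn here, read from left to right, is an intramolecular Diels-Alder reaction. The ring fusion at the transition state is cis.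

What has to be known before anyone quotes a barrier for this? Which kind of energy is meant, and from where is it counted? How far does the number move when the kind of energy changes? And how far when the structures stay and the level changes?

Energies are given in electronic energy at ωB97M-V/def2-TZVP//B3LYP-D3(BJ)/def2-SVP in the gas phase and a barrier is counted from the reactant at its lowest located minimum, unless something else is named. On that footing the step has a 33.6 kcal/mol barrier at ωB97M-V/def2-TZVP//B3LYP-D3(BJ)/def2-SVP in the gas phase, in electronic energy, above the reactant at its lowest located minimum.

What becomes of that figure once the zero-point term is included? The step then has a 33.4 kcal/mol barrier at ωB97M-V/def2-TZVP//B3LYP-D3(BJ)/def2-SVP in the gas phase, in electronic energy with zero-point energy, above the reactant at its lowest located minimum. Going from electronic energy to electronic energy with zero-point energy at B3LYP-D3(BJ)/def2-SVP in the gas phase moves the barrier, counted from the reactant at its lowest located minimum, by 0.2 kcal/mol: the two values count as about the same.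

And in enthalpy? Here the step shows a 32.3 kcal/mol barrier at ωB97M-V/def2-TZVP//B3LYP-D3(BJ)/def2-SVP in the gas phase, in enthalpy, above the reactant at its lowest located minimum. Going from electronic energy to enthalpy at B3LYP-D3(BJ)/def2-SVP in the gas phase lowers the barrier, counted from the reactant at its lowest located minimum, by 1.3 kcal/mol.

The calculation assigns the step a 36.1 kcal/mol barrier at ωB97M-V/def2-TZVP//B3LYP-D3(BJ)/def2-SVP in the gas phase, in free energy (harmonic, 1 atm), above the reactant at its lowest located minimum. Going from electronic energy to free energy (harmonic, 1 atm) at B3LYP-D3(BJ)/def2-SVP in the gas phase raises the barrier, counted from the reactant at its lowest located minimum, by 2.5 kcal/mol.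

How much hangs on the treatment of the low modes? The step now has a 35.0 kcal/mol barrier at ωB97M-V/def2-TZVP//B3LYP-D3(BJ)/def2-SVP in the gas phase, in free energy (low modes after Grimme, 1 atm), above the reactant at its lowest located minimum. Going from electronic energy to free energy (low modes after Grimme, 1 atm) at B3LYP-D3(BJ)/def2-SVP in the gas phase raises the barrier, counted from the reactant at its lowest located minimum, by 1.4 kcal/mol.

One convention remains to be checked. The standard state of a free energy for a dissolved species is the reference concentration at which that species is taken to be present. With that convention the step has a 36.1 kcal/mol barrier at ωB97M-V/def2-TZVP//B3LYP-D3(BJ)/def2-SVP in the gas phase, in free energy (harmonic, 1 M), above the reactant at its lowest located minimum. Its counterpart for the low modes is a 35.0 kcal/mol barrier at ωB97M-V/def2-TZVP//B3LYP-D3(BJ)/def2-SVP in the gas phase, in free energy (low modes after Grimme, 1 M), above the reactant at its lowest located minimum.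

Now hold the structures fixed and ask what the level alone does. One set of structures, the saddle point and the minima on both sides as optimised at B3LYP-D3(BJ)/def2-SVP, gives a barrier in electronic energy above the reactant at its lowest located minimum in the gas phase of 28.8 kcal/mol at B3LYP-D3(BJ)/def2-SVP, 28.7 kcal/mol at B3LYP-D3(BJ)/6-31G(d), 31.2 kcal/mol at B3LYP-D3(BJ)/def2-TZVP and 33.6 kcal/mol at ωB97M-V/def2-TZVP. Two changes can be set against the geometry's own level. In electronic energy in the gas phase, the change from B3LYP-D3(BJ)/def2-SVP to B3LYP-D3(BJ)/6-31G(d)//B3LYP-D3(BJ)/def2-SVP moves the barrier, counted from the reactant at its lowest located minimum, by 0.1 kcal/mol: the two values count as about the same. In electronic energy in the gas phase, the change from B3LYP-D3(BJ)/def2-SVP to B3LYP-D3(BJ)/def2-TZVP//B3LYP-D3(BJ)/def2-SVP raises the barrier, counted from the reactant at its lowest located minimum, by 2.4 kcal/mol.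

Where does the step lead? The step has a -34.2 kcal/mol reaction energy at B3LYP-D3(BJ)/def2-SVP in the gas phase, in electronic energy, between the minima at the two ends of the path. It has a -38.5 kcal/mol reaction energy at ωB97M-V/def2-TZVP//B3LYP-D3(BJ)/def2-SVP in the gas phase, in electronic energy, between the minima at the two ends of the path.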